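Which bonds have to be made and broken in `COC(OC)/[CH:1]=[S+:3]/[O-:6].FC(F)(F)[C:7]#[CH:5]>>COC(OC)[C@H:1]1[S:3][O:6][C:7](C(F)(F)F)=[CH:5]1`? Two bonds form, C1-C5 and O6-C7, and none of the drawn bonds breaks outright. C1-S3 drops to a single bond. C5-C7 drops to a double bond. S3-O6 is drawn as a single bond on both sides, so the drawing gives you no change to count there.

What does the left-hand partner bring? It brings a chain of three atoms: C1, S3 and O6. C1 carries one hydrogen and the dimethoxymethyl group, and it is double-bonded to S3. S3 bears a formal plus charge and O6 a formal minus charge. C1 and O6 are the two ends of the chain, and these are the atoms that take up new partners.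

And the right-hand partner, `[CH:5]#[C:7]C(F)(F)F`? It is a terminal alkyne: C5 carries the hydrogen and C7 carries the trifluoromethyl group. Which end goes where? Read the labels and you have it: C1 joins C5, the end with the hydrogen, and O6 joins C7, the end with the trifluoromethyl group. The whole change is written as one step.

What do you get? The product is `COC(OC)[C@@H:1]1[CH:5]=[C:7](C(F)(F)F)[O:6][S:3]1`, and it bears no formal charges. Follow the ring round: C1 to S3, S3 to O6, O6 to C7, C7 to C5, and C5 back to C1, so a five-membered ring closes. C5-C7 is the double bond of that ring, with the trifluoromethyl group on C7 next to O6. C1 now has four different neighbours: its hydrogen, the dimethoxymethyl carbon, S3 and C5. It is a stereocentre.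

At the saddle point the reacting atoms C1, S3, O6, C7 and C5 form a ring of five atoms.

No structure was relaxed in a solvent: each number there rests on single points at the gas-phase geometries and is set against the gas phase; energies are electronic, at B3LYP-D3(BJ)/def2-SVP, the barrier counted from the complex of the two partners; 0.5 kcal/mol or less counts as about the same. The calculation finds a barrier of 12.6 kcal/mol in the gas phase. For acetonitrile, the conductor-like model raises the barrier by 0.9 kcal/mol; SMD raises it by 0.2 kcal/mol: the second counts as about the same as in the gas phase. For toluene, the conductor-like model raises the barrier by 0.5 kcal/mol; SMD lowers it by 0.1 kcal/mol: both count as about the same as in the gas phase. Acetonitrile and toluene leave the barrier 0.4 kcal/mol apart, which counts as about the same, both in the conductor-like model. The charges are IAO charges. The labelled atoms are C1, S3 and O6 of the three-atom chain and C5 and C7 of the alkyne; at them C1-C5 and O6-C7 form, C1-S3 drops to a single bond and C5-C7 drops to a double bond. At the transition state the labelled atoms bear 0.40 e less charge, signs aside, than at the reactant end of the path. Of every 100 of the 7,221 steps computed alike whose labelled atoms bear over 0.10 e less charge, signs aside, at the transition state, acetonitrile in the conductor-like model lowers the barrier in 31, leaves it about the same in 37 and raises it in 32: this step is one of the 32 with the higher barrier; in SMD acetonitrile leaves this step's barrier about the same. Oxidised sulfur needs a larger basis than def2-SVP. On the same geometries the more reliable ωB97M-V/def2-TZVP gives this step a gas-phase barrier of 20.0 kcal/mol.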